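`[N-:6]=[N+:4]=[O:1].C1COC(C[C:2]#[CH:8])O1`

The ring of atoms in which the bonds change holds five atoms, O1, N4, N6, C2 and C8, and they stand in this reaction: `[N-:6]=[N+:4]=[O:1].C1COC(C[C:2]#[CH:8])O1>>C1COC(C[c:2]2[n:6][n:4][o:1][cH:8]2)O1`. The step drawn here, read from left to right, is a 1,3-dipolar cycloaddition of nitrous oxide to an alkyne. The left side has two molecules. The first, `[N-:6]=[N+:4]=[O:1]`, is an open chain of three atoms: N6 is a terminal nitrogen with a formal negative charge, N4 the central nitrogen with a formal positive charge, and O1 a terminal oxygen without formal charge. The second, `C1COC(C[C:2]#[CH:8])O1`, is a terminal alkyne: C8 is the end carbon and bears a hydrogen, while C2 is the inner carbon and bears a methylene group, which leads on to the acetal carbon of a five-membered ring with two oxygens. The right side has one molecule, `C1COC(C[c:2]2[n:6][n:4][o:1][cH:8]2)O1`, in which the five labelled atoms are closed into a ring and that methylene group stays on C2. Two bonds are new: O1-C8 forms, joining the oxygen end of the chain to the hydrogen-bearing carbon, and N6-C2 forms, joining the nitrogen end to the methylene-bearing carbon. No bond between the labelled atoms is gone. O1-N4, double on the left, drops to a single bond when the ring is drawn with alternating single and double bonds, and C8-C2, triple in the alkyne, is double in that drawing. The product carries no formal charges. The two reaction energies told here are taken between the separate, relaxed molecules of the two sides, as the product side's energy less the reactant side's; throughout this class two molecules become one; everything here is at B3LYP-D3(BJ)/def2-SVP in the gas phase, the geometries and harmonic frequencies too; free energies are for ideal gases at 298.15 K, each species at 1 atm; the entropy term of a correction is minus that temperature times the change of entropy, so a loss of entropy gives it a plus sign. The correction of this step is +14.7 kcal/mol: its reaction energy is -46.0 kcal/mol in electronic energy and -31.3 kcal/mol in free energy. Two molecules end as one, so free motion has turned into vibration: the entropy term alone comes to +12.3 kcal/mol; the rest of the correction, +2.4 kcal/mol, is zero-point energy and thermal enthalpy. Across all classes, over 30,148 computed steps in which two molecules become one (none larger than 28 non-hydrogen atoms), +18.1 kcal/mol is the median correction, and from +16.0 kcal/mol to +19.8 kcal/mol lie four in five; where no class is known, the rule by the count of molecules serves: add 18.1 kcal/mol to the electronic reaction energy and keep a margin of 2.1 kcal/mol. That margin comes from the classes counted, most of them cycloadditions, and does not hold for every class: many steps that join two molecules add only about 15 kcal/mol. Narrowed to this class (119 counted steps) the median correction is +15.0 kcal/mol and four in five fall between +14.5 kcal/mol and +16.3 kcal/mol; this step lies inside that range. With the class known, add 15.0 kcal/mol to a further step's electronic reaction energy to get the one in free energy, with a margin of 1.3 kcal/mol, that range's farthest reach from its median, which covers at least four in five of the counted steps; the two margins come from how far the corrections scatter; the error of the level itself is in neither. For this step the count of molecules alone leads to -27.9 kcal/mol, the calculation to -31.3 kcal/mol: a gap of 3.4 kcal/mol, outside the count's margin of 2.1 kcal/mol. By the class's rule the estimate is -46.0 kcal/mol plus 15.0 kcal/mol, or -31.0 kcal/mol: a gap of 0.3 kcal/mol to the computed -31.3 kcal/mol, inside that rule's margin of 1.3 kcal/mol; on this step the class's rule is the closer of the two.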